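Student: What changes in this step, atom by atom, and what stands on each side of it?

Tutor: Take the drawing slowly: in `C[c:5]1nc[cH:8][n:9][n:4]1.C1CC1[C:2]#[CH:6]>>C[c:5]1nc[cH:8][cH:6][c:2]1C1CC1.[N:9]#[N:4]` a methyl group sits on C5, a cyclopropyl group sits on C2, and C8 and C6 each carry one hydrogen. As drawn, from left to right, this step is a Diels-Alder reaction of a triazine or pyridazine with an alkyne in which dinitrogen leaves in the same kinetic step. From the saddle point the path followed at this level leads down to the aromatic ring and dinitrogen and passes the bicyclic adduct's geometry without stopping at a minimum.

Now the molecules, one at a time. On the left stands `C[c:5]1nc[cH:8][n:9][n:4]1`, a six-membered ring of three nitrogens and three carbons. In it, C5 lies between N4 and the unlabelled ring nitrogen, N4 is bonded to N9, and N9 is bonded to C8. Its partner `[CH:6]#[C:2]C1CC1` is a terminal alkyne, with C2 and C6 sharing the triple bond and C6 at the open end. On the right stands `Cc1ncccc1C1CC1`, a pyridine, whose six-membered ring holds one nitrogen and five carbons. Beside it stands `[N:9]#[N:4]`, dinitrogen, built from N9 and N4.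

Two bonds are new on the product side, C5-C2 and C8-C6, and two are gone, C5-N4 and N9-C8. The methyl and cyclopropyl groups therefore stand on neighbouring ring carbons of the pyridine. C2-C6 is a ring bond there, and N4-N9 is the triple bond of dinitrogen.

Reaction energies are differences between the separate, relaxed molecules of the two sides; one set of geometries, optimised at B3LYP-D3(BJ)/def2-SVP, serves both levels; all energies are electronic energies in the gas phase. From B3LYP-D3(BJ)/def2-SVP to B3LYP-D3(BJ)/def2-TZVP this step's reaction energy goes from -96.1 kcal/mol to -94.9 kcal/mol: a shift of +1.2 kcal/mol. Among the 156 steps counted for this class, the median shift is +1.0 kcal/mol and eight of ten fall between 0.0 kcal/mol and +1.7 kcal/mol; this step is among those counted and lies inside that span. As to a further step of the class, the reaction energy at B3LYP-D3(BJ)/def2-TZVP is estimated as the one at B3LYP-D3(BJ)/def2-SVP plus 1.0 kcal/mol, usually to within 1.0 kcal/mol, as far as that span reaches from the median; it is the shift's spread that the margin measures: how near either level comes to the true value is another matter. Applied to this step, the rule turns -96.1 kcal/mol into -95.1 kcal/mol (plus 1.0 kcal/mol), against -94.9 kcal/mol at B3LYP-D3(BJ)/def2-TZVP, 0.2 kcal/mol away, inside the margin.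

How often such an estimate holds was counted on some computed cases of the class; for further cases it may hold less often.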